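`CC(C)/[CH:9]=[S+:7]/[O-:3].C[C:1]#[CH:2]>>CC(C)[C@H:9]1[S:7][O:3][C:1](C)=[CH:2]1`

`CC(C)/[CH:9]=[S+:7]/[O-:3].c1coc([C:1]#[CH:2])c1>>CC(C)[C@H:9]1[S:7][O:3][C:1](c2ccco2)=[CH:2]1`

Each of the two reactions drawn here, read from left to right, is a 1,3-dipolar cycloaddition of a sulfine (a thiocarbonyl oxide) to an alkyne.

Both the methyl member and the 2-furyl member start from one and the same sulfine, which carries an isopropyl group on C9. Its reacting chain runs C9, S7, O3: C9 is double-bonded to S7, S7 bears a formal positive charge and O3 a formal negative one. The partner in each case is a terminal alkyne, with hydrogen on C2 and the triple bond C2-C1 between the two reacting carbons. In both reactions two new bonds form, C9-C2 and O3-C1, and no bond breaks as drawn. C9-S7 drops to a single bond, and C2-C1 drops to a double bond. The one group that differs sits on C1, an atom on which a new bond forms: a methyl group in the methyl member, whose alkyne is propyne, and a furan ring joined through the carbon next to its ring oxygen in the 2-furyl member. That ring takes no part in the bond changes as drawn. Each product is a neutral five-membered ring, closed through C9, S7, O3, C1 and C2, in which C9 is a stereocentre bearing the isopropyl group and C1 keeps the group of its member.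

The zero of both barriers is the separated molecules; all barriers here come from one level, B3LYP-D3(BJ)/def2-SVP, in the gas phase; a gap is called only where it is larger than 1.0 kcal/mol; both kinds of energy rest on the geometries computed at B3LYP-D3(BJ)/def2-SVP, and the harmonic frequencies are computed there too; 298.15 K and 1 atm, ideal gas, are the conditions of the free energies; at the saddle point the two molecules move as one: of two molecules' translation and rotation only one molecule's is left, and the free energy counts that loss where the electronic energy does not.

The barriers in electronic energy are 10.7 kcal/mol for the methyl member and 9.4 kcal/mol for the 2-furyl member; between the two lies a gap of 1.3 kcal/mol, the 2-furyl member being the lower.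

The methyl member comes to a barrier of 23.2 kcal/mol in free energy, the 2-furyl member to one of 22.0 kcal/mol; the 2-furyl member's is the lower by 1.2 kcal/mol.

The barriers move by +12.5 kcal/mol for the methyl member and by +12.6 kcal/mol for the 2-furyl member between electronic energy and free energy; the 2-furyl member's barrier less the methyl member's makes a gap of -1.3 kcal/mol before the change and of -1.2 kcal/mol after, a move of 0.1 kcal/mol.

Among 562 counted pairs that 457 reactions of the class form, the sizes of the moves have these medians: 13.5 kcal/mol for a barrier, 0.4 kcal/mol for a gap; for eight of ten gaps the move is 0.7 kcal/mol or less; where the gap is called in electronic energy, in 276 pairs, the order holds in free energy in 221, turns in none and is too close to call in 55; the count holds this pair too.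

As for a further pair of this class, what the gap is in electronic energy serves as the estimate in free energy, and 0.7 kcal/mol is what eight of ten keep within; the barriers themselves move at least twice as far: 13.5 kcal/mol in the median against 0.4 kcal/mol; these numbers are on the change of the kind of energy alone, not on how true the harmonic treatment is.

For this pair the gap's move is 0.1 kcal/mol: within the 0.7 kcal/mol of eight in ten; the 2-furyl member has the lower barrier in electronic energy and in free energy alike: the order holds.

How often such an estimate holds was counted on some computed cases of the class; for further cases it may hold less often.

Oxidised sulfur needs a larger basis than def2-SVP. Outside that comparison, on the same geometries, the more reliable ωB97M-V/def2-TZVP gives electronic barriers of 20.9 kcal/mol for the methyl member and 20.9 kcal/mol for the 2-furyl member. By those values the two barriers are too close to rank. In free energy, by the same corrections as above, they become 33.4 kcal/mol for the methyl member and 33.5 kcal/mol for the 2-furyl member, so there the two barriers are too close to rank.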